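Both paths start from the same two molecules, `O=[C:9]=[CH:4]Br` and `C[CH:3]=[O:7]`. Both make the same two new bonds. C4-C3 forms between the carbon that carries the bromine and the carbon that carries the methyl group, and C9-O7 forms between the other carbon of the first molecule and the oxygen of the second. In the same step C4-C9 drops to a single bond, and C3-O7 drops to a single bond. The bromine stays on C4, the methyl group stays on C3, and C9 keeps its own oxygen as the carbonyl group of the new ring. The product on either side is a lactone with a four-membered ring.

By what, then, do the two paths differ? The bonds are the same, and only the name of the product separates them. One path ends in the trans lactone `C[C@H:3]1[O:7][C:9](=O)[C@@H:4]1Br`, the other in the cis lactone `C[C@@H:3]1[O:7][C:9](=O)[C@@H:4]1Br`. As drawn, the two products differ in the configuration at C3. This leaves three open questions. How far have the new bonds come at each transition state? How high is each barrier from the common zero? What sets the two transition states apart?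

Progress needs a measure, and here bond orders are Wiberg bond orders in the IAO basis, at B3LYP-D3(BJ)/def2-SVP.

Take the path to the trans lactone first. Its optimised saddle point has lengths of 2.41 Å for C4-C3 and 1.67 Å for C9-O7 at the transition state of the trans lactone path. C4-C3 stands at 28% of its change in bond order, and C9-O7 stands at 49% of its change in bond order.

The path to the cis lactone comes next. Its optimised saddle point has lengths of 2.31 Å for C4-C3 and 1.79 Å for C9-O7 at the transition state of the cis lactone path. C4-C3 stands at 28% of its change in bond order, and C9-O7 stands at 39% of its change in bond order.

Where do these structures stand along the reaction? In the calculation, the transition state is early in both paths.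

How high are the two barriers? The level is ωB97M-V/def2-TZVP//B3LYP-D3(BJ)/def2-SVP in the gas phase and the energies are given in electronic energy, unless something else is named; a barrier is counted from the separated molecules. In the calculation, going from the cis lactone path to the trans lactone path lowers the barrier in electronic energy above the separated molecules at ωB97M-V/def2-TZVP//B3LYP-D3(BJ)/def2-SVP in the gas phase by 1.3 kcal/mol, from 19.6 kcal/mol to 18.3 kcal/mol. The trans lactone path is favoured over the cis lactone path, of the paths computed.

Do the two products stand apart in energy as well? For the two sides of each reaction, the calculation has that the reaction energy in electronic energy between the separate, relaxed molecules of the two sides at ωB97M-V/def2-TZVP//B3LYP-D3(BJ)/def2-SVP in the gas phase on the cis lactone path, -36.5 kcal/mol, and that on the trans lactone path, -36.6 kcal/mol, are about the same.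

What separates the two transition states? Begin with the new carbon-oxygen bond. Across the pair, C9-O7 at the transition state of the cis lactone path, 1.79 Å, is longer than that bond at the transition state of the trans lactone path, 1.67 Å. In bond order, the share of its change in bond order that C9-O7 has made at the transition state of the cis lactone path, 39%, is smaller than that at the transition state of the trans lactone path, 49%.

Then the new carbon-carbon bond. Across the pair, C4-C3 at the transition state of the trans lactone path, 2.41 Å, is longer than that bond at the transition state of the cis lactone path, 2.31 Å. In bond order, the share of its change in bond order that C4-C3 has made at the transition state of the cis lactone path, 28%, and that at the transition state of the trans lactone path, 28%, are about the same.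

The energies of the optimisation itself give a second pair of barriers: the barrier in electronic energy above the separated molecules at B3LYP-D3(BJ)/def2-SVP in the gas phase on the trans lactone path, 13.8 kcal/mol, is lower than that on the cis lactone path, 15.7 kcal/mol.

Does the C4-C3 distance at the transition state go along with the barrier in this pair?

In this pair the lower barrier in electronic energy above the separated molecules at ωB97M-V/def2-TZVP//B3LYP-D3(BJ)/def2-SVP in the gas phase goes with the longer C4-C3 distance at the transition state.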